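I start with what is drawn. One molecule is `C=CC[N+:8](=[CH2:4])[O-:5]`. N8 carries a positive formal charge. O5 carries a negative one. C4 is a bare methylene end, double-bonded to N8. The third group on N8 is an allyl chain, and its own alkene takes no part in this step.

The other molecule is `N#CC[CH:9]=[CH2:7]`. C7 is the terminal methylene carbon of the alkene. C9 is the inner alkene carbon. C9 bears a methylene group that ends in a cyano group.

Now the product, `C=CC[N:8]1[CH2:4][CH2:7][C@@H:9](CC#N)[O:5]1`. I trace the connections. C4 is joined to C7. O5 is joined to C9. So two bonds form: C4-C7 forms and O5-C9 forms. C4-N8 drops to a single bond. C7-C9 drops to a single bond. The formal charges on N8 and O5 are gone. The product holds a five-membered ring, and the cyanomethyl group stands on the ring carbon next to the oxygen.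

At the saddle point the reacting atoms form a ring of five atoms, and the approach is exo.

Now I need energies, and I fix the convention before anything else: what follows is electronic energy at B3LYP-D3(BJ)/def2-SVP in the gas phase wherever nothing else is named, with each barrier counted from the separated molecules. All geometries were optimised at that level. Every other level is a single point on those geometries.

How high is the barrier at the geometry's own level? The optimised structures yield a barrier of 2.8 kcal/mol in electronic energy above the separated molecules at B3LYP-D3(BJ)/def2-SVP in the gas phase. And what does the ring closure give back? The calculation finds a -35.6 kcal/mol reaction energy in electronic energy between the separate, relaxed molecules of the two sides at B3LYP-D3(BJ)/def2-SVP in the gas phase.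

What do the other levels say of this same step? I take the two levels that share a functional name, one basis set after the other. I begin with a barrier of 3.9 kcal/mol in electronic energy above the separated molecules at M06-2X/6-31G(d)//B3LYP-D3(BJ)/def2-SVP in the gas phase. Against the geometry's own level, going from B3LYP-D3(BJ)/def2-SVP to M06-2X/6-31G(d)//B3LYP-D3(BJ)/def2-SVP, in electronic energy in the gas phase, raises the barrier, counted from the separated molecules, by 1.1 kcal/mol. The reaction energy here is a -45.7 kcal/mol reaction energy in electronic energy between the separate, relaxed molecules of the two sides at M06-2X/6-31G(d)//B3LYP-D3(BJ)/def2-SVP in the gas phase.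

Next basis set, same functional name. I get a barrier of 6.7 kcal/mol in electronic energy above the separated molecules at M06-2X/6-311+G(d,p)//B3LYP-D3(BJ)/def2-SVP in the gas phase. For the shift, going from B3LYP-D3(BJ)/def2-SVP to M06-2X/6-311+G(d,p)//B3LYP-D3(BJ)/def2-SVP, in electronic energy in the gas phase, raises the barrier, counted from the separated molecules, by 3.9 kcal/mol. With it comes a -40.0 kcal/mol reaction energy in electronic energy between the separate, relaxed molecules of the two sides at M06-2X/6-311+G(d,p)//B3LYP-D3(BJ)/def2-SVP in the gas phase.

I keep that basis set and change the functional name. On the same geometries I find a barrier of 8.0 kcal/mol in electronic energy above the separated molecules at ωB97X-D/6-311+G(d,p)//B3LYP-D3(BJ)/def2-SVP in the gas phase. Here going from B3LYP-D3(BJ)/def2-SVP to ωB97X-D/6-311+G(d,p)//B3LYP-D3(BJ)/def2-SVP, in electronic energy in the gas phase, raises the barrier, counted from the separated molecules, by 5.3 kcal/mol. Its companion is a -37.7 kcal/mol reaction energy in electronic energy between the separate, relaxed molecules of the two sides at ωB97X-D/6-311+G(d,p)//B3LYP-D3(BJ)/def2-SVP in the gas phase.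

One level is left. It has a barrier of 5.7 kcal/mol in electronic energy above the separated molecules at PBE0-D3(BJ)/def2-TZVP//B3LYP-D3(BJ)/def2-SVP in the gas phase. Its reaction energy is a -38.2 kcal/mol reaction energy in electronic energy between the separate, relaxed molecules of the two sides at PBE0-D3(BJ)/def2-TZVP//B3LYP-D3(BJ)/def2-SVP in the gas phase. As for its shift, going from B3LYP-D3(BJ)/def2-SVP to PBE0-D3(BJ)/def2-TZVP//B3LYP-D3(BJ)/def2-SVP, in electronic energy in the gas phase, raises the barrier, counted from the separated molecules, by 2.9 kcal/mol.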